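Which bonds are made and broken in `C[CH2:2][C@H:6](C=O)[N+:3](C)(C)[O-:1]>>C/[CH:2]=[CH:6]/C=O.C[N:3](C)[OH:1]`, and how high is the barrier of this step?

As drawn, from left to right, this step is a Cope elimination.

The H2-O1 bond has to be made, and the H2-C2 and C6-N3 bonds have to be broken. The reactant `C[CH2:2][C@H:6](C=O)[N+:3](C)(C)[O-:1]` is one neutral molecule with two formal charges: N3 is positive and carries two methyl groups, and O1, bonded to N3, is negative. N3 is bonded to C6, a stereocentre that also bears an aldehyde group and one hydrogen. C2, the methylene carbon bonded to C6, carries a methyl group and H2. With C6-N3 broken, one molecule becomes two. In the unsaturated aldehyde `C/[CH:2]=[CH:6]/C=O`, C2-C6 rises to a double bond, drawn trans, with the methyl group on C2 and the aldehyde group on C6. In `C[N:3](C)[OH:1]`, which is uncharged, O1 bears the former H2 through the new H2-O1 bond.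

In the steps of this class one molecule passes through the saddle point; either barrier is a height above the reactant at its lowest located minimum; energies, harmonic frequencies and geometries are from B3LYP-D3(BJ)/def2-SVP, the gas ideal, 1 atm, 298.15 K. The Gibbs free energy of activation is the electronic barrier plus the changes in zero-point energy and thermal enthalpy, plus the entropy term, which is minus the temperature times the change in entropy. In electronic energy the barrier is 10.5 kcal/mol, in free energy 6.5 kcal/mol: this step's correction comes to -4.0 kcal/mol. By itself the entropy term is -0.1 kcal/mol: on one molecule's way to the saddle point, translation and nearly all rotation stay as they were. The median of the corrections over 86 counted steps of this class is -4.5 kcal/mol; between -5.5 kcal/mol and -3.5 kcal/mol lie four of five; the step told here lies inside that range. An estimate for a further step of the class: its electronic barrier with 4.5 kcal/mol taken off, give or take 1.0 kcal/mol; at least four counted steps in five bear that out. Here: 6.0 kcal/mol with the median correction, 6.5 kcal/mol by the calculation: 0.5 kcal/mol apart, inside the margin. B3LYP-D3(BJ)/def2-SVP puts this step's electronic barrier too low: on the same geometries ωB97M-V/def2-TZVP gives 23.8 kcal/mol.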